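`O=[S@@:6]1[CH2:9][C:4](c2cccnc2)=[CH:8][CH2:3][O:2]1`

The bonds to break are C9-S6 and C3-O2, and the step as drawn is `O=[S@@:6]1[CH2:9][C:4](c2cccnc2)=[CH:8][CH2:3][O:2]1>>O=[S:6]=[O:2].c1cncc([C:4](=[CH2:9])[CH:8]=[CH2:3])c1`. On the left stands the ring `O=[S@@]1CC(c2cccnc2)=CCO1`; on the right stand `O=S=O` and the diene `C=CC(=C)c1cccnc1`. The step drawn here, read from left to right, is a retro-hetero-Diels-Alder loss of sulfur dioxide from a sultine to a diene.

Start with the reactant. Its ring has six atoms, S6, C9, C4, C8, C3 and O2, in that order round the ring. S6 carries a further oxygen outside the ring through a double bond, and it is drawn as a stereocentre. In the ring, S6 is joined to C9 on one side and to O2 on the other. C9 and C3 are both methylene carbons, and O2 links C3 to the sulfur. C4 and C8 share the one carbon-carbon double bond of the ring. C8 carries one hydrogen. C4 carries the one substituent on the carbon part of the ring, a pyridine ring, and so that group stands next to C9 and C8. It is attached through a ring carbon with one carbon between it and the ring nitrogen.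

Now read the change atom by atom. The two breaks split the ring into a two-atom fragment, S6 and O2, and a four-atom fragment, C9, C4, C8 and C3. C9 parts from the sulfur, and C9-C4 rises to a double bond. C3 parts from O2, and C8-C3 rises to a double bond. C4-C8, the double bond of the ring, drops to a single bond. O2 stays on S6, and O2-S6 rises to a double bond, which leaves S6 with its two oxygens as sulfur dioxide. The four carbons stay linked as a chain in the diene, with methylene ends at C9 and C3. The pyridine ring stays on C4, an inner carbon of that chain, and C8 keeps its hydrogen beside it. The stereocentre at S6 has no counterpart on the right, where neither product has one.

Counted from the minimum at the reactant end of the path, the energies are electronic, at B3LYP-D3(BJ)/def2-SVP in the gas phase; how far a bond has come is measured by the share made of its change in Wiberg bond order from end to end of the path. This step's numbers are for its exo transition state, which lies above the endo one. The step has a barrier of 18.2 kcal/mol and a reaction energy of +7.3 kcal/mol. At the saddle point C9-S6 measures 2.26 Å (bond order 0.43) and C3-O2 measures 1.99 Å (bond order 0.38). There the two breaking bonds have come 54% of their way on the mean; in its class, 276 steps computed alike, the median is 55% and eight of ten lie between 53% and 57%: this step lies at the lower edge of that span, within a point of its end. Cut in two at their median reaction energy, +7.3 kcal/mol, these steps part so: the less uphill half has its saddle points at a median of 54%, the other half at 56%: in this class the bonds have come less far at the saddle points of the less uphill steps; this step is of the less uphill half. Beside two other classes computed alike, from the most downhill on, each with its median reaction energy and the median of how far the bonds have come at its saddle points: 72 steps of the kind a 1,3-dipolar cycloaddition of a nitrile oxide to a thiocarbonyl group: -35.0 kcal/mol, 23%; 88 steps of the kind a ring closure of an alpha-diazoimine to a 1,2,3-triazole: -20.4 kcal/mol, 20%; this step's own class, 276 steps: +7.3 kcal/mol, 55%. Eight of ten or more of the steps of this step's class keep within 2 points of its median; allow for as much on a next step of the class; less far the less uphill that next step is. At the more reliable ωB97M-V/def2-TZVP the median reaction energy for the 1,3-dipolar cycloaddition of a nitrile oxide to a thiocarbonyl group would be about -45 kcal/mol in place of -35.0 kcal/mol.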